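`NC(=O)C[C@@H:3]1[O:1][CH2:2]1`

On the left of the drawing stands a three-membered ring of O1, C2 and C3, and a methylene arm on C3 leads to a primary amide group: `NC(=O)C[C@@H:3]1[O:1][CH2:2]1>>NC(=O)C[C-:3]=[O+:1][CH3:2]`. What changes in this step is this: a carbon-hydrogen bond forms, a carbon-carbon bond breaks, a carbon-hydrogen bond breaks and a carbon-oxygen single bond becomes a double bond; the class of this step holds steps that start from one molecule, taken from two public data sets and computed anew, that share one pattern of such changes with it. In the steps of one class the same bonds change and the same ones share an atom; the members have at most 10 non-hydrogen atoms.

The reactant is an epoxide whose two ring carbons differ. C2 is a methylene end, bearing two hydrogens and bonded to O1 and C3. C3 bears H3 and the arm, and it is the one stereocentre of the molecule as drawn. The amide carbonyl stands one carbon away from C3, with the methylene of the arm between them. Between the named atoms, C3-H3 breaks and C2-H3 forms. C3-C2 breaks in the same step, and the ring is lost. C3-O1 rises to a double bond. New in the product is a methyl group on O1, made up of C2 and three hydrogens, H3 among them. O1 carries a formal positive charge and C3 a formal negative charge, and C3 now bears the arm and the double bond to O1, with its stereocentre gone. At the saddle point three of the four named atoms form a ring, and the other labelled atom lies outside it.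

The two barriers told here count from the minimum at the reactant end of the path; in this class one molecule passes through the saddle point; all at B3LYP-D3(BJ)/def2-SVP, geometries and harmonic frequencies too, as an ideal gas at 298.15 K and 1 atm. Three terms lead from the electronic barrier to the free energy of activation: zero-point energy, thermal enthalpy, and minus the temperature times the entropy, each as a change. In free energy the barrier of this step reads 73.0 kcal/mol, in electronic energy 75.7 kcal/mol: they differ by the correction, -2.7 kcal/mol. The class is counted over 199 steps: their median correction is -4.2 kcal/mol, and four in five of them fall between -6.1 kcal/mol and -3.2 kcal/mol; the step told here lies over that range. A margin of 1.9 kcal/mol around the electronic barrier less 4.2 kcal/mol took in at least four in five of these steps: keep it for a further step. Checked on this step itself: 71.5 kcal/mol from the rule, 73.0 kcal/mol from the calculation, a distance of 1.5 kcal/mol, inside the margin; the margin is the greater distance from the median to an end of the range, so a step past the end nearer the median may still fall inside it.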